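`CC(O)([C:2](O)=[O:4])[CH:8](C)[NH2:6]`

Bonds to make: C2-H8 forms and O4-H6 forms. Bonds to lose: C8-H8 breaks and N6-H6 breaks. I write that down and go on.

My starting structure is `CC(O)([C:2](O)=[O:4])[CH:8](C)[NH2:6]`. C8 carries a methyl group, H8 and the amino nitrogen N6, which holds H6. C2 is the carbon of the acid group, and O4 is its doubly bonded oxygen. One carbon, bearing a methyl and a hydroxyl group, stands between C8 and C2.

I move the two hydrogens. H8 goes from C8 to C2. H6 goes from N6 to O4. What is left to adjust? C8-N6 rises to a double bond. C2-O4 drops to a single bond. The result is `[H]/[N:6]=[C:8](\C)C(C)(O)[CH:2](O)[OH:4]`: an imine at C8, and two hydroxyl groups plus the former H8 on C2.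

I trace the reacting atoms at the saddle point: C2, H8, C8, N6, H6, O4, and back to C2. They form a ring of six atoms. Good.

Now the energies. One convention comes in here: unless something else is named, an energy here is an electronic energy at B3LYP-D3(BJ)/def2-SVP in the gas phase, and a barrier is counted from the minimum at the reactant end of the path. That level is also the one at which the saddle point and the minima on both sides were optimised; the other levels are single points on those structures.

How high is the climb? And how much does its value move when the level changes?

For the barriers, with the saddle point and the minima on both sides kept as optimised at B3LYP-D3(BJ)/def2-SVP, the barrier in electronic energy above the minimum at the reactant end of the path in the gas phase comes to 70.0 kcal/mol at B3LYP-D3(BJ)/def2-SVP, 70.1 kcal/mol at B3LYP/def2-SVP and 73.7 kcal/mol at M06-2X/def2-TZVP.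

Next I ask what separates the two ends of the path. At the geometry's own level the calculation gives a reaction energy in electronic energy between the minima at the two ends of the path at B3LYP-D3(BJ)/def2-SVP in the gas phase that comes to 16.5 kcal/mol. The second level has a reaction energy in electronic energy between the minima at the two ends of the path at B3LYP/def2-SVP//B3LYP-D3(BJ)/def2-SVP in the gas phase that comes to 16.8 kcal/mol. The third level has a reaction energy in electronic energy between the minima at the two ends of the path at M06-2X/def2-TZVP//B3LYP-D3(BJ)/def2-SVP in the gas phase that comes to 14.6 kcal/mol.

Now the shifts of the barrier, same order of levels. In electronic energy in the gas phase, the change from B3LYP-D3(BJ)/def2-SVP to B3LYP/def2-SVP//B3LYP-D3(BJ)/def2-SVP moves the barrier, counted from the minimum at the reactant end of the path, by 0.1 kcal/mol, which counts as about the same. In electronic energy in the gas phase, the change from B3LYP-D3(BJ)/def2-SVP to M06-2X/def2-TZVP//B3LYP-D3(BJ)/def2-SVP raises the barrier, counted from the minimum at the reactant end of the path, by 3.7 kcal/mol.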